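`C[C@@:2]1(c2cccc([N+](=O)[O-])c2)[CH:7]=[CH:6][CH2:4]1>>C/[C:2](c1cccc([N+](=O)[O-])c1)=[CH:7]/[CH:6]=[CH2:4]`

`C[C@:2]1(C(F)(F)C(F)(F)F)[CH:7]=[CH:6][CH2:4]1>>C/[C:2](C(F)(F)C(F)(F)F)=[CH:7]/[CH:6]=[CH2:4]`

The two reactions drawn here belong to one class: read from left to right, each is an electrocyclic ring opening of a cyclobutene.

What stays the same in both reactions is the ring: each reactant is a four-membered carbon ring with one double bond. The ring runs through C2, C7, C6 and C4, with the double bond between C7 and C6, a methylene at C4, and a quaternary carbon at C2 that carries a methyl group. In both reactions the one bond that breaks is C2-C4, and no new link between atoms forms as drawn. In the same step, C7-C6 drops to a single bond, C2-C7 rises to a double bond, and C6-C4 rises to a double bond. The one group that is changed is the second substituent on C2. The 3-nitrophenyl member has a benzene ring there, joined through one ring carbon, with the nitro group meta to that carbon. The pentafluoroethyl member has a two-carbon chain there, joined through its difluoromethylene carbon and ending in a trifluoromethyl group. In each member this group is bonded directly to C2, an atom of the breaking bond. Each product is an open-chain conjugated diene that ends in a methylene at C4; at the other end, C2 keeps the methyl group and the changed group.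

The barriers are told at B3LYP-D3(BJ)/def2-SVP, in the gas phase, all of them; the two barriers have one kind of zero: the reactant at its lowest located minimum; the geometries come from B3LYP-D3(BJ)/def2-SVP for both kinds of energy, the harmonic frequencies from the same level; a gap is called only where it is larger than 1.0 kcal/mol; for the free energies every molecule counts as an ideal gas at 1 atm and 298.15 K.

In electronic energy the barrier is 32.7 kcal/mol for the 3-nitrophenyl member and 35.7 kcal/mol for the pentafluoroethyl member: the two lie 3.0 kcal/mol apart, and the 3-nitrophenyl member has the lower barrier.

In free energy, the 3-nitrophenyl member has a barrier of 30.2 kcal/mol and the pentafluoroethyl member one of 33.2 kcal/mol; the gap is 3.0 kcal/mol, and the lower barrier is the 3-nitrophenyl member's.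

With the change of the kind of energy the 3-nitrophenyl member's barrier moves by -2.5 kcal/mol and the pentafluoroethyl member's by -2.5 kcal/mol; the gap, the pentafluoroethyl member's barrier less the 3-nitrophenyl member's, stays at +3.0 kcal/mol: no move, to the tenth.

Over 177 counted pairs, made of 120 reactions of this class, the same change of the kind of energy moves a barrier by 1.7 kcal/mol in the median and a pair's gap by 0.4 kcal/mol, sizes without sign; eight of ten gaps move by 0.7 kcal/mol or less; among the 110 pairs with a called gap in electronic energy the order is the same in free energy for 100, the other way round for none and too close to call for 10; this pair is among those counted.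

When a further pair of the class is taken up, take the gap in electronic energy as the estimate of the gap in free energy, usually to within 0.7 kcal/mol; a single barrier is another matter: its median move, 1.7 kcal/mol, is at least twice the gap's, 0.4 kcal/mol; these numbers leave aside how near the harmonic treatment comes to the truth.

Here the gap moves by 0.0 kcal/mol and so lies within the 0.7 kcal/mol that eight of ten keep; and the order stands: the lower barrier is the 3-nitrophenyl member's in electronic energy and in free energy.

How often such an estimate holds was counted on some computed cases of the class; for further cases it may hold less often.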